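The reaction as drawn: `C(C=C(C)C)C[C@](C)(/C=C/c1cc2[nH]c(=O)oc2cc1)[CH:1]=[CH2:5].[C:8](#[N+:3][O-:9])C1CCCCC1>>O=c1[nH]c2c(ccc(c2)/C=C/[C@](CCC=C(C)C)(C)[C@@H:1]2[O:9][N:3]=[C:8]([CH2:5]2)C2CCCCC2)o1`. The forecaster thought that the nitrile oxide would add across the terminal vinyl group. This is a cycloaddition of a nitrile oxide to a terminal alkene.

I read the bonds off the drawing. Two bonds form, C5-C8 and C1-O9. C5 is the terminal carbon of the vinyl group, and C8 is the carbon of the nitrile oxide. O9 is the oxygen on N3. C1 is joined to a quaternary carbon. In the product, C1, C5, C8, N3 and O9 make up one ring. The cyclohexyl ring stays on C8.

I take the height of the barrier next. The forecaster reasoned that the alkene would bring no electronic help. It reasoned that bending the nitrile oxide would be the main cost. It judged that the cyclohexyl group on C8 would add a small cost. The forecaster argued that two large partners would attract each other before they react. It expected part of that attraction to be lost in the tight approach, and that should raise the barrier. The forecaster reasoned that the quaternary carbon next to C1 would add a little more.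

Then the two contacts. The forecaster expected the carbon-carbon bond at the open terminus C5 to form ahead of the other. It reasoned that the carbon-oxygen contact would remain the longer one. The forecaster thought that oxygen would prefer a longer contact and that C1 would be harder to reach.

Now I commit to the calculation. The origin of the energies and geometries is OrbMol v2, which is a neural network potential. The potential mimics ωB97M-V/def2-TZVPD. A small network trained on related steps at the potential's target DFT level corrected both geometries and energies. The measure is gas-phase electronic energy, from the two partners' complex.

I begin with the height. The computation returns a barrier that comes to 22.9 kcal/mol. The blind forecast of 16.0 kcal/mol for the barrier came out 6.9 kcal/mol too low. The step as a whole carries an energy of reaction of -40.5 kcal/mol between the minima at either end. The barrier is counted from one conformer and arrangement of the partners, and a lower one may exist.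

Next I look inside the saddle point. Wiberg bond orders and charges were taken from GFN2-xTB. For the two new bonds I read C5-C8 with a bond order of 0.25 in the transition state and C1-O9 with a bond order of 0.18. Among the bonds of the partners I read C5-C1 with a bond order of 1.70, C8-N3 with a bond order of 2.11 and N3-O9 with a bond order of 1.36.

Now the charge. The substrate has given up electron density at the saddle point, and the cyclohexyl nitrile oxide has taken up electron density at the saddle point.

For scale, I note the new bonds in the finished ring, with C5-C8 measuring 1.50 Å in the path's last minimum and C1-O9 measuring 1.45 Å at the path's end.

Back to the contact at C5. Here I find C5-C8 at 2.20 Å at the saddle point. The forecast of 2.23 Å for C5-C8 was 0.03 Å too long.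

One contact remains, the one at the oxygen. The saddle point gives C1-O9 of length 2.29 Å at the transition state. The guess of 2.40 Å for C1-O9 turned out 0.11 Å too long.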